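Bonds to make and break, read off `c1coc([C@H:1]2[C@H:4]3[CH:10]=[CH:2][C@H:3]([CH:11]=[CH:9]3)[CH2:7]2)n1>>[cH:2]1[cH:10][cH:4][cH:9][cH:11][cH:3]1.c1coc([CH:1]=[CH2:7])n1`: C4-C1 and C3-C7 break, and no bond forms between atoms that start apart.

As drawn, from left to right, this step is a retro-Diels-Alder loss of an alkene from a bicyclooctadiene to an arene.

The reactant is an eight-carbon bicyclic frame carrying an oxazole ring. C4 and C3 are its two bridgeheads, each with one hydrogen, and three two-carbon bridges link them: C10 and C2 joined by a double bond, C9 and C11 joined by a double bond, and C1 and C7 joined by a single bond. C1 has one hydrogen and the oxazole, attached through the ring carbon between oxygen and nitrogen. C7 is a methylene with two hydrogens. The oxazole substituent therefore stands on one end of the cleaved bridge, at C1, the partner of C4, while the methylene end C7 is the partner of C3. C7-C1 rises to a double bond, and that bridge leaves as the vinyl group of `C=Cc1ncco1`. C2, C10, C4, C9, C11 and C3 make up the ring of benzene, `[cH:2]1[cH:10][cH:4][cH:9][cH:11][cH:3]1`: C4-C10, C4-C9, C2-C3 and C3-C11 gain double-bond character, and C10-C2 and C11-C9, the drawn double bonds, become ring bonds of benzene.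

Nothing was optimised in a solvent model: the gas-phase geometries are kept, and the energy in such a model is computed on them as they are; every barrier is taken from the reactant at its lowest located minimum; the level is B3LYP-D3(BJ)/def2-SVP throughout, and the kind of energy is electronic.

The barrier of this step is 23.2 kcal/mol in the gas phase, 22.8 kcal/mol in a conductor-like polarizable continuum model of toluene; that makes a shift of -0.4 kcal/mol.

Looking at all 158 counted steps of this class, the median of the shifts is -0.4 kcal/mol, and -0.6 kcal/mol to -0.1 kcal/mol is the span of eight in ten; this step is one of the counted; it lies within that span.

With a further step of the class in view, the class's rule gives that step's barrier in the conductor-like model of toluene as the one in the gas phase less 0.4 kcal/mol, in most cases within 0.3 kcal/mol (so far does the span reach from its median); the margin takes up the spread of the shift: how near a continuum model comes to a real solvent is another matter; the margin of this class is larger than half of its median shift (0.3 kcal/mol against 0.4 kcal/mol): in eight of ten counted steps the barrier shifts the same way, by -0.6 kcal/mol at one end and -0.1 kcal/mol at the other.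

For the step at hand, 23.2 kcal/mol less 0.4 kcal/mol gives 22.8 kcal/mol, the very value computed in the conductor-like model of toluene, to the tenth; had nothing been taken off, 0.4 kcal/mol would lie between the two.

How often such an estimate holds was counted on some computed cases of the class; for further cases it may hold less often.

B3LYP-D3(BJ)/def2-SVP puts this step's gas-phase barrier too low: on the same geometries ωB97M-V/def2-TZVP gives 31.7 kcal/mol.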